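`CCC(=O)C[CH2:2][N+:4]#[C-:7]`

Two bonds change in this step: C2-C7 must form and C2-N4 must break. Both involve C2, the methylene carbon that carries the reacting group, and the partner of C2 is what differs between the two structures. In the reactant `CCC(=O)C[CH2:2][N+:4]#[C-:7]`, N4 stands between C2 and C7. N4 bears a formal positive charge, C7 bears a formal negative charge, and C7 is the terminal atom, bonded to N4 alone. In the product `CCC(=O)C[CH2:2][C:7]#[N:4]`, C7 stands between C2 and N4, the formal charges are gone, and N4 is the terminal atom, bonded to C7 alone. N4 and C7 are joined by a triple bond on both sides of the arrow. The remainder of the molecule is the same in both structures: C2 is linked through one further methylene group to a ketone carbonyl group, and that carbonyl group carries an ethyl group. The hydrogens on C2 also stay where they are, and three atoms carry the whole change: C2, N4 and C7.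

As drawn, from left to right, this step is a rearrangement of an isocyanide to a nitrile.

Several questions are open. How many stages does the path have? Where along it does the transition state lie? How high is the barrier? Do C2-C7 and C2-N4 change together or one after the other? And how much energy separates the two ends of the path?

The path itself answers the first of these. The path runs in one stage. For the remaining questions, two conventions apply. Unless something else is named, an energy here is an electronic energy at B3LYP-D3(BJ)/def2-SVP in the gas phase, and a barrier is counted from the minimum at the reactant end of the path. In addition, by bond order is meant the Wiberg bond order in the IAO basis, by charge the IAO charge.

The place to look is C2, with its distances to C7 and to N4. On the climb, 25% into the stretch of the path in which the bonds change, the electronic energy at B3LYP-D3(BJ)/def2-SVP in the gas phase stands at 32.8 kcal/mol above the minimum at the reactant end of the path; C2-C7 is 2.07 Å long (bond order 0.19), C2-N4 is 1.59 Å long (0.79).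

Next comes the saddle point. Where does it stand on the path? The transition state comes at 57% of the stretch of the path in which the bonds change. Judged by how far the bond changes have come, the transition state is central. The two distances from C2 are again the quantities to read at this place. 57% into the stretch of the path in which the bonds change, the electronic energy at B3LYP-D3(BJ)/def2-SVP in the gas phase stands at 43.7 kcal/mol above the minimum at the reactant end of the path; C2-C7 is 1.80 Å long (bond order 0.55), C2-N4 is 1.85 Å long (0.45).

How high does this place stand? The calculation gives a 43.7 kcal/mol barrier in electronic energy above the minimum at the reactant end of the path at B3LYP-D3(BJ)/def2-SVP in the gas phase, beside it a 37.9 kcal/mol barrier in electronic energy above the minimum at the reactant end of the path at ωB97M-V/def2-TZVP//B3LYP-D3(BJ)/def2-SVP in the gas phase.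

Do the two bonds change together or one after the other? Each bond has its own mark on the path, and the two marks can be read side by side. C2-C7 reaches half of its change at 57% of the stretch of the path in which the bonds change, and C2-N4 reaches half of its change at 52% of that stretch.

The remaining place to inspect lies beyond the saddle point, close to the far edge of the stretch, and the same two distances from C2 are read there. Here, 98% into the stretch of the path in which the bonds change, the electronic energy at B3LYP-D3(BJ)/def2-SVP in the gas phase stands at 19.2 kcal/mol above the minimum at the reactant end of the path; C2-C7 is 1.54 Å long (bond order 0.97), C2-N4 is 2.24 Å long (0.06). At 98% of that stretch the path is not yet at its end: the energy there lies 39.5 kcal/mol above the minimum at the product end of the path. For the whole step there is a reaction energy in electronic energy between the minima at the two ends of the path at B3LYP-D3(BJ)/def2-SVP in the gas phase that comes to -20.3 kcal/mol.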